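The groups next to the metal come first, and the step sets them out: `[RhH:1]<-1(<-[P](C(C)(C)C)(C(C)(C)C)C(C)(C)C)(<-[CH2:5]=[CH:3]1CO/N=C1\CN2C[C@H]1CC2)(<-[C-:2]#[O+])<-[C-]#[O+]>>[Rh:1]([C@H:3](CO/N=C1/[C@@H]2CCN(C1)C2)[CH3:5])(<-[C-:2]#[O+])(<-[C-]#[O+])<-[P](C(C)(C)C)(C(C)(C)C)C(C)(C)C`. In the starting complex Rh1 bears tri-tert-butylphosphine and two carbon monoxide ligands. Both carbonyl groups sit on the metal through carbon, and the phosphine sits on it through phosphorus. Rh1 also carries the hydride H1 and holds C3 and C5 side-on. The neural network potential OrbMol v2 produced both energies and geometries. The alkene is a terminal one: C5 carries only hydrogens, while C3 carries a methylene group joined to an oxygen. That oxygen leads to an oxime nitrogen, and the oxime carbon belongs to a bridged bicyclic amine with its nitrogen at a bridgehead. What happens here is a hydride shift from rhodium to the end carbon of a bound alkene. By the drawing, C5-H1 forms, and Rh1-H1 and Rh1-C5 break. In the end structure C5 is a methyl group on C3, C3 sits on Rh1 through a single bond, and the phosphine and both carbonyl groups stay in place. The cage and the oxime unit take no part in the change. At the start the alkene lies across the line from Rh1 to H1, so its turn is part of the climb.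

The drawing leaves several matters open. How many arrangements of the ligands enter the calculation? How far has H1 travelled at the transition state? What happens to the C3-C5 bond and to the carbonyl carbon C2 along the way? What does the step cost, and where does it end?

One arrangement of the ligands was computed. In the reactant form Rh1-H1 is 1.54 Å, at the transition state 1.60 Å. C5-H1 passes from 1.59 Å in the transition state to 1.09 Å in the product form. Rh1-C5 comes to 2.24 Å at the saddle, and Rh1-C3 is 2.12 Å in the transition structure. The angle Rh1-H1-C5 is 89° in the transition state. C3-C5 is 1.39 Å in the reactant form, 1.43 Å at the saddle point and 1.53 Å in the product form. Rh1-C2 passes from 1.93 Å through 1.95 Å at the saddle to 1.87 Å.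

The energies remain. OrbMol v2 aims to copy ωB97M-V/def2-TZVPD; a small network trained at that level on like steps corrected its electronic energies. Electronic energies contain no zero-point energy, while a hydrogen moves in this step. Numbers mean gas-phase electronic energy, measured from the first minimum. This step carries an activation barrier of 16.3 kcal/mol. One starting conformer stands behind the barrier. The end lies 2.2 kcal/mol below the start, and the profile lists 18.5 kcal/mol for the reverse step.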